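In `CCC(=O)c1cccc[n:6]1.C[C:1]1(C(F)(F)F)[O:4][O:2]1>>CCC(=O)c1cccc[n+:6]1[O-:4].C[C:1](C(F)(F)F)=[O:2]` the bonds to be made and broken are N6-O4, which forms, and O4-O2 and O4-C1, which break. As drawn, from left to right, this step is an oxidation of a pyridine at nitrogen to its N-oxide by a dioxirane. The pyridine is a six-membered ring of five carbons and one nitrogen, N6. As drawn, N6 is neutral, and its only neighbours are two ring carbons. One of these carries a hydrogen. The other carries a propanoyl group, whose carbonyl carbon is attached directly to the ring and has an ethyl group on its other side. The second molecule is a three-membered ring of C1, O2 and O4, closed by three single bonds. C1 is a saturated carbon with a methyl group and a trifluoromethyl group outside the ring, and it bears no hydrogen. O2 and O4 are uncharged, and each has just two neighbours: C1 and the other oxygen. In the drawing the two oxygens differ in nothing but their labels, and in the step they part ways. O4 leaves the ring and ends on N6, and the three-membered ring opens. O2-C1 rises to a double bond, and the second product is a ketone with its carbonyl at C1, flanked by the methyl and trifluoromethyl groups. In the first product N6 has O4 as a third neighbour and bears a formal positive charge, while O4, bonded to N6 alone, bears a formal negative charge. Harmonic frequencies, geometries and energies all come from B3LYP-D3(BJ)/def2-SVP; ideal gases, 1 atm each, 298.15 K; both barriers are heights above the separated molecules; throughout this class two molecules meet at the saddle point. To reach a free energy of activation the electronic barrier is corrected for zero-point energy, for thermal enthalpy and, through minus the temperature times its change, for entropy. This step has an electronic barrier of 4.0 kcal/mol; in free energy it stands at 17.3 kcal/mol: a correction of +13.3 kcal/mol. Two molecules become one unit at the saddle point, so free motion turns into vibration: the entropy term alone comes to +13.2 kcal/mol. With 33 of the class's steps counted the median correction is +11.9 kcal/mol; four in five range from +9.9 kcal/mol to +12.5 kcal/mol; the step told here lies over that range. An estimate for a further step of the class: its electronic barrier and 11.9 kcal/mol on top, give or take 2.0 kcal/mol; at least four counted steps in five bear that out. Tried on this step: 4.0 kcal/mol and 11.9 kcal/mol add up to 15.9 kcal/mol; the calculation gives 17.3 kcal/mol: 1.4 kcal/mol off, inside the margin; the margin is the greater distance from the median to an end of the range, so a step past the end nearer the median may still fall inside it. B3LYP-D3(BJ)/def2-SVP puts this step's electronic barrier too low. On the same geometries ωB97M-V/def2-TZVP gives this step an electronic barrier of 16.8 kcal/mol, though it may overshoot there.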